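`C[CH:8]=[CH2:3].N[NH:9][CH:7](O)[C:5](=O)O`

Six atoms close the ring at the saddle point: C3, C8, C5, C7, N9 and H9. I write the step down as drawn: `C[CH:8]=[CH2:3].N[NH:9][CH:7](O)[C:5](=O)O>>C[CH:8]([C:5](=O)O)[CH3:3].N/[N:9]=[CH:7]\O`.

I read the left side. One molecule carries the double bond C8-C3, with a methyl group on C8. The other has N9 bearing H9, an amino group and C7. C7 carries a hydroxyl group and the acid carbon C5.

Now the right side. The former H9 is bonded to C3, and C5 with its acid group is bonded to C8. So C3-H9 forms and C8-C5 forms. H9-N9 breaks and C5-C7 breaks. C8-C3 drops to a single bond. C7-N9 rises to a double bond.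

I walk the ring once: H9 to C3, C3 to C8, C8 to C5, C5 to C7, C7 to N9, N9 back to H9. Every link is a bond that changes. That settles the structures.

Now the open questions. How high is this saddle point above the two separated molecules? What does each level give for that barrier and for the reaction energy? How far apart do the levels stand?

The geometry comes from B3LYP-D3(BJ)/def2-SVP: the saddle point and the minima on both sides were optimised there. Every other level I use is a single point on those geometries.

The level is B3LYP-D3(BJ)/def2-SVP in the gas phase and the energies are given in electronic energy, unless something else is named; a barrier is counted from the separated molecules.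

I begin with the geometry's own level. The calculation gives a 51.2 kcal/mol barrier in electronic energy above the separated molecules at B3LYP-D3(BJ)/def2-SVP in the gas phase. For the two sides of the step I write down a reaction energy of -19.7 kcal/mol in electronic energy between the separate, relaxed molecules of the two sides at B3LYP-D3(BJ)/def2-SVP in the gas phase.

Next I take away the dispersion term. I get a 59.8 kcal/mol barrier in electronic energy above the separated molecules at B3LYP/def2-SVP//B3LYP-D3(BJ)/def2-SVP in the gas phase. For the two sides I get a reaction energy of -19.6 kcal/mol in electronic energy between the separate, relaxed molecules of the two sides at B3LYP/def2-SVP//B3LYP-D3(BJ)/def2-SVP in the gas phase. At B3LYP-D3(BJ)/def2-SVP, in electronic energy, the D3(BJ) dispersion term lowers the barrier, counted from the separated molecules, by 8.6 kcal/mol.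

I note that and take the next level. Here I have a 64.6 kcal/mol barrier in electronic energy above the separated molecules at M06-2X/def2-TZVP//B3LYP-D3(BJ)/def2-SVP in the gas phase. The two sides stand at a reaction energy of -19.1 kcal/mol in electronic energy between the separate, relaxed molecules of the two sides at M06-2X/def2-TZVP//B3LYP-D3(BJ)/def2-SVP in the gas phase. Going from B3LYP-D3(BJ)/def2-SVP to M06-2X/def2-TZVP//B3LYP-D3(BJ)/def2-SVP, in electronic energy in the gas phase, raises the barrier, counted from the separated molecules, by 13.4 kcal/mol.

One level remains. I get a 66.9 kcal/mol barrier in electronic energy above the separated molecules at ωB97M-V/def2-TZVP//B3LYP-D3(BJ)/def2-SVP in the gas phase. The two sides stand at a reaction energy of -19.5 kcal/mol in electronic energy between the separate, relaxed molecules of the two sides at ωB97M-V/def2-TZVP//B3LYP-D3(BJ)/def2-SVP in the gas phase. Going from B3LYP-D3(BJ)/def2-SVP to ωB97M-V/def2-TZVP//B3LYP-D3(BJ)/def2-SVP, in electronic energy in the gas phase, raises the barrier, counted from the separated molecules, by 15.7 kcal/mol.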